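How high is the barrier to joining the pyrrole to the substrate through a new carbon-carbon bond? The step as drawn is `[NH+:4](/c1c2c(ncn1)n(nn2)[C@H]1C[C@H](O)[C@@H](CO)O1)=[C:5](\c1ccc(cc1)F)C.c1c[nH:1][c:8]([cH:9]1)C.O=P([O-])(Oc1ccccc1)Oc1ccccc1>>c1(ccc(F)cc1)[C@@:5]([C@H:9]1C=C[NH+:1]=[C:8]1C)(C)[NH:4]c1c2nnn(c2ncn1)[C@H]1C[C@H](O)[C@@H](CO)O1.O=P(Oc1ccccc1)(Oc1ccccc1)[O-]`. What happens here is an addition of an indole or pyrrole to an iminium ion, with a phosphate beside both. In the substrate, N4 bears the positive charge and a double bond to C5. C5 also carries a methyl group and a phenyl ring with fluorine on it, and N4 carries a fused ring system. In the pyrrole, C8 bears the methyl group and lies between N1 and C9, and C9 bears a hydrogen. The one bond drawn as forming is C5-C9, and no bond is drawn as breaking. In the product, C5-N4 becomes a single bond, C9-C8 becomes a single bond, and C8-N1 becomes a double bond. The positive charge stands on N1 there, and C5 carries four single bonds. The diphenyl phosphate is drawn unchanged on both sides.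

How long is the new bond at the saddle point? The computed structure has a C5-C9 distance of 2.18 Å in the transition state, set beside C5-C9 of length 1.60 Å at the product end. On bonding, Wiberg bond orders come from GFN2-xTB. How far have the bonds named above changed at the saddle point? Around C5 the computation finds a bond order of 0.32 for C5-C9 in the transition structure and a bond order of 1.30 for C5-N4. In the ring of the pyrrole stand a bond order of 1.25 for C9-C8 and a bond order of 1.41 for C8-N1.

Now the energies. For these, the measure is gas-phase electronic energy, from the minimum at the start of the path, except where stated; at the start of the path the molecules form a single complex. The origin of both energies and geometries is a neural network potential named OrbMol v2. The step has a 10.3 kcal/mol barrier. And where does the step finish? The balance of the step is a reaction energy of 2.5 kcal/mol, between the two end minima, the products lying together as an ion pair. A single starting conformer lies behind the barrier. The potential was built to copy ωB97M-V with def2-TZVPD. A correction fitted to DFT on related steps raised the energy of the saddle point by four tenths of a kcal/mol.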